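Which bonds does the step `CC(C)[n:4]1[n:1][c:6](C)[o:8][c:5]1=O>>CC(C)[N-:4][N+:1]#[C:6]C.O=[C:5]=[O:8]` break and make, and what margin belongs on a further step of its class? As drawn, from left to right, this step is a loss of carbon dioxide from a 1,3,4-oxadiazol-2(3H)-one to a nitrile imine.

C6-O8 and N4-C5 are the two bonds that break, and no bond forms between atoms that are unconnected in the reactant. The reactant is a single five-membered ring with no formal charges. Its ring atoms run N4, N1, C6, O8, C5 and back to N4. An isopropyl group stands on N4, a methyl group stands on C6, and C5 is a carbonyl carbon with its oxygen outside the ring. In this drawing C6 and N1 share a double bond within the ring.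

One product is an open chain: the methyl group, C6, N1, then N4 with its isopropyl group. C6-N1 is a triple bond in this chain, N1 carries a formal positive charge, and N4 carries a formal negative charge, while the molecule as a whole is neutral. The other product is carbon dioxide. Its central atom is C5, and C5-O8 rises to a double bond there, beside the double bond from C5 to the oxygen that stood outside the ring.

Electronic energies in the gas phase are used throughout; one set of geometries, optimised at B3LYP-D3(BJ)/def2-SVP, serves both levels; by reaction energy is meant the difference between the separate, relaxed molecules of the two sides. This step's reaction energy is 50.5 kcal/mol at B3LYP-D3(BJ)/def2-SVP and 43.4 kcal/mol at B3LYP-D3(BJ)/def2-TZVP; that is a shift of -7.1 kcal/mol. For this class (111 counted steps), shifts run from -7.9 kcal/mol to -6.9 kcal/mol in eight cases of ten, with a median of -7.5 kcal/mol; this step, one of those counted, lies inside that span. Given a further step of the class, take 7.5 kcal/mol off the value at B3LYP-D3(BJ)/def2-SVP, and the result estimates that step's reaction energy at B3LYP-D3(BJ)/def2-TZVP, give or take 0.6 kcal/mol, that span's farthest reach from its median; the margin tells how well the one level can stand in for the other in this class, not how accurate either is. This step by the rule: 50.5 kcal/mol less 7.5 kcal/mol comes to 43.0 kcal/mol, against 43.4 kcal/mol at B3LYP-D3(BJ)/def2-TZVP; the two values lie 0.4 kcal/mol apart, inside the margin.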